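The forecaster could see the two structures, the bonds that change, the level, the medium and what was asked. It could see no number of the calculation, neither an energy nor a length. The reaction in front of it was `[cH:6]1[cH:10][cH:3][n:8][n:2][cH:7]1.c1ccc(C[CH:4]=[CH2:1])cc1>>c1ccc(C[C@@H:4]2[C@H:7]3[CH:6]=[CH:10][C@H:3]([N:8]=[N:2]3)[CH2:1]2)cc1`.

The step drawn here, read from left to right, is a Diels-Alder reaction of an azine with an alkene.

Partner A is `[cH:6]1[cH:10][cH:3][n:8][n:2][cH:7]1`, which bears N2, C3, C6, C7, N8 and C10, and partner B is `[CH2:1]=[CH:4]Cc1ccccc1`, which bears C1 and C4.

What can be read off the drawing? The ring of partner A has six atoms, with N2 and N8 side by side. C3 is bonded to N8 and C7 to N2, and C6 and C10 complete the ring between them. Partner B has a methylene end at C1, while C4 carries the benzyl group. Two bonds form: C3-C1 and C7-C4. C1-C4 drops to a single bond. In the ring, N8-N2 and C6-C10 each rise to a double bond, and C3-N8, N2-C7, C10-C3 and C6-C7 each drop to a single bond.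

How high should the barrier be? The forecaster reasoned that the step must pay for disrupting an aromatic ring. The forecaster judged the electronic match poor because it saw no group on either partner that would polarize the frontier orbitals toward the other. The loss of translational and rotational freedom as two molecules associate should add a further penalty. The forecaster inferred its figure for the barrier from these costs.

What should the two new bonds look like at the transition state? The forecaster reasoned that C3 and C7 were equivalent positions beside the nitrogens, so any difference should come from the alkene. The forecaster expected C3-C1 to be the shorter bond because C1, with no substituent, would be more exposed. The forecaster expected C7-C4 to be longer because C4, with its benzyl group, would be less exposed and should accommodate a partial charge better.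

Where on the path should the transition state lie? The forecaster reasoned that the ring would have to deform before bonding paid off, so the transition state should not be early. The forecaster thought the forming bonds would still be long relative to the product, and it concluded that the transition state would be central.

Now the calculation. The level is ωB97M-V/def2-TZVP//B3LYP-D3(BJ)/def2-SVP in the gas phase, the energies are given in free energy (low modes after Grimme, 1 atm) and a barrier is counted from the separated molecules, unless something else is named.

Where do the frontier orbitals of the two molecules lie? The calculation places the HOMO of partner A at -6.3 eV at B3LYP-D3(BJ)/def2-SVP and the LUMO of partner A at -1.6 eV at B3LYP-D3(BJ)/def2-SVP. On the other molecule it places the HOMO of partner B at -6.7 eV at B3LYP-D3(BJ)/def2-SVP and the LUMO of partner B at -0.3 eV at B3LYP-D3(BJ)/def2-SVP. Between the two molecules, the gap from the HOMO of partner A to the LUMO of partner B at B3LYP-D3(BJ)/def2-SVP, 6.0 eV, is larger than the gap from the HOMO of partner B to the LUMO of partner A at B3LYP-D3(BJ)/def2-SVP, 5.1 eV.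

What does it cost to reach the saddle point? In the calculation, the electronic distortion energy of partner A at B3LYP-D3(BJ)/def2-SVP in the gas phase, 26.8 kcal/mol, is larger than that of partner B, 15.4 kcal/mol. Once distorted, the two partners meet with an electronic interaction energy of -21.2 kcal/mol between the two distorted partners at the transition state at B3LYP-D3(BJ)/def2-SVP in the gas phase. The 26.8 kcal/mol of electronic energy to distort partner A, the 15.4 kcal/mol of electronic energy to distort partner B and the electronic interaction energy of -21.2 kcal/mol between them add up to the barrier of 21.0 kcal/mol in electronic energy above the separated molecules at B3LYP-D3(BJ)/def2-SVP in the gas phase. Next comes a barrier of 40.1 kcal/mol at ωB97M-V/def2-TZVP//B3LYP-D3(BJ)/def2-SVP in the gas phase, in free energy (low modes after Grimme, 1 atm), above the separated molecules. The blind forecast of 42.0 kcal/mol for the barrier in free energy (low modes after Grimme, 1 atm) above the separated molecules at ωB97M-V/def2-TZVP//B3LYP-D3(BJ)/def2-SVP in the gas phase was 1.9 kcal/mol too high, which counts as a hit.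

And how do the two sides of the equation compare? The calculation has a reaction energy of 4.2 kcal/mol at ωB97M-V/def2-TZVP//B3LYP-D3(BJ)/def2-SVP in the gas phase, in free energy (low modes after Grimme, 1 atm), between the separate, relaxed molecules of the two sides.

Now the new bonds at the saddle point. The optimised structure has C3-C1 at 2.08 Å at the transition state. The forecast of 2.15 Å for C3-C1 was 0.07 Å too long, which counts as a hit. The other new bond appears as C7-C4 at 2.18 Å. The forecast of 2.35 Å for C7-C4 was 0.17 Å too long. The same two bonds reappear in the product as C3-C1 at 1.56 Å at the product end of the path and C7-C4 at 1.57 Å.

The last question concerns the place of the saddle point on the path. The bond orders are of Wiberg's kind, in the IAO basis and the charges are IAO charges, at B3LYP-D3(BJ)/def2-SVP. Read that way, the structure has C3-C1 with a bond order of 0.46 at the transition state and C7-C4 with a bond order of 0.39. The alkene bond of partner B stands as C1-C4 with a bond order of 1.44. Inside the ring of partner A the calculation has N8-N2 with a bond order of 1.65, C6-C10 with a bond order of 1.63 and C3-N8 with a bond order of 1.21. Measured against the two ends of the path, C3-C1 stands at 48% of its change in bond order, and C7-C4 stands at 42% of its change in bond order. The two forming bonds have made 45% of their change in bond order on average, with a synchronicity of 0.94 at the transition state. The path has a single stage. The blind forecast that the transition state would be central holds: the saddle point is central.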